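A forecaster of this step had the drawn structures, the bonds that change, the level and the medium in view, and no number of the calculation. The reactant `COC(=O)[C@H:3]1[CH2:2][C:7](=O)[O:1]1` is a four-membered lactone with a methyl ester group on the ring. The ester group stands on C3. The ring bonds C2-C7 and C3-O1 break, while C2-C3 and O1-C7 each rise to a double bond. The products are `C=CC(=O)OC` and `O=C=O`.

The forecaster reasoned that both ring bonds would break in one concerted cycloreversion. The forecaster argued that a suprafacial-suprafacial path should be unfavourable for the orbitals involved, and that the transition state would have to twist. The forecaster reasoned that the ring oxygen could carry the developing negative charge of a nascent carboxylate, so the carbon-oxygen bond should be the more stretched of the two. C3 would then take on partial positive character. The forecaster thought that the electron-withdrawing ester group would disfavour that character, and that this would push the barrier up. The forecaster also expected the carbon-oxygen cleavage to be delayed somewhat, so that the difference between the two bonds would be compressed. Conjugation of the forming double bond with the ester carbonyl should give back some stabilization. The forecaster judged that the intrinsic difficulty and this conjugative help would fix the height of the barrier. For the geometry the forecaster expected the carbon-oxygen bond to be stretched past bonding and the carbon-carbon bond to be shorter but clearly broken in character. The forecaster concluded that the transition state would be central, since both bonds would be partly gone and the new double bond partly formed.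

The energies come next. For all of them, the level is ωB97M-V/def2-TZVP//B3LYP-D3(BJ)/def2-SVP in the gas phase and the energies are given in enthalpy, unless something else is named; a barrier is counted from the reactant at its lowest located minimum. The fragmentation as a whole has a reaction energy in enthalpy between the separate, relaxed molecules of the two sides at ωB97M-V/def2-TZVP//B3LYP-D3(BJ)/def2-SVP in the gas phase that comes to -14.9 kcal/mol. Reaching the saddle point takes a barrier in enthalpy above the reactant at its lowest located minimum at ωB97M-V/def2-TZVP//B3LYP-D3(BJ)/def2-SVP in the gas phase that comes to 42.5 kcal/mol. The blind forecast of 41.0 kcal/mol for the barrier in enthalpy above the reactant at its lowest located minimum at ωB97M-V/def2-TZVP//B3LYP-D3(BJ)/def2-SVP in the gas phase came out 1.5 kcal/mol too low, which counts as a hit.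

The geometry of the carbon-carbon ring bond is the next question. The optimised structures have C2-C7 at 1.53 Å at the reactant end of the path and C2-C7 at 1.81 Å at the transition state. The forecast of 1.95 Å for C2-C7 came out 0.14 Å too long, which counts as a hit. The carbon-oxygen ring bond comes next, with C3-O1 at 1.46 Å at the reactant end of the path and C3-O1 at 2.10 Å at the transition state. The forecast of 2.15 Å for C3-O1 came out 0.05 Å too long, which counts as a hit.

What remains is the look of the saddle point. Here the charges are IAO charges and the bond orders are of Wiberg's kind, in the IAO basis, at B3LYP-D3(BJ)/def2-SVP. The two breaking bonds appear as C2-C7 with a bond order of 0.53 at the transition state and C3-O1 with a bond order of 0.23. The other two changing bonds appear as C2-C3 with a bond order of 1.30 and O1-C7 with a bond order of 1.46. C2-C7 has covered 44% of the way to its product bond order, and C3-O1 has covered 75% of the way to its product bond order. The two breaking bonds have made 59% of their change in bond order on average. The blind forecast that the transition state would be central holds: the saddle point is central.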